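Let us walk through this one together, starting at the reactant end of the path, where every bond is still as drawn. You have `CCO[CH2:4][C:6](=O)[CH:8]=[N+:7]=[N-:2]`. Look at what hangs on the carbonyl carbon C6. On one side sits the methylene carbon C4, which carries the ethoxy group through its oxygen. On the other side sits C8, a carbon with one hydrogen, and C8 holds the diazo unit through N7, with N2 at the outer end.

Now look at where you have to arrive: `CCO[CH2:4][CH:8]=[C:6]=O` and `[N:7]#[N:2]`. What must happen to the skeleton? The C8-N7 bond breaks, and the two nitrogen atoms leave as one molecule. The C4-C6 bond breaks, and C4-C8 forms, so the methylene carbon moves from the carbonyl carbon to its neighbour. In the drawn structures N7-N2 rises to a triple bond, C6-C8 rises to a double bond, and C6 ends up doubly bonded on both sides.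

That leaves you with three questions. Does the nitrogen go in the same stage as the migration? Which of the changing bonds moves at what place on the path? And where does the top of the climb lie, and how high is it?

A word on bookkeeping, which you need from here on: bond orders are Wiberg bond orders in the IAO basis. And for the energies: unless something else is named, an energy here is an electronic energy at B3LYP-D3(BJ)/def2-SVP in the gas phase, and a barrier is counted from the minimum at the reactant end of the path.

How many stages are there? In the calculation, the path has a single stage. You meet one saddle point between the diazo ketone and the two products.

Next, the sequence. Keep your eye on the nitrogen and on the migrating carbon. The computed path shows that along the path C8-N7 changes before C4-C8. To place that on a scale, C8-N7 is half changed at 17% of the stretch of the path in which the bonds change, while C4-C8 is half changed at 64% of that stretch. And the bond that C4 gives up? Here along the path C8-N7 changes before C4-C6.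

Now go to the top. What is there to look at? Check how far N7 stands from C8, and whether C4 still sits on C6. At the summit, 33% into the stretch of the path in which the bonds change, the electronic energy at B3LYP-D3(BJ)/def2-SVP in the gas phase stands at 42.5 kcal/mol above the minimum at the reactant end of the path; C4-C8 is 2.26 Å long (bond order 0.16), C4-C6 is 1.64 Å long (0.73), C8-N7 is 2.05 Å long (0.29).

How high is that summit as a barrier? The path's own level yields a barrier of 42.5 kcal/mol in electronic energy above the minimum at the reactant end of the path at B3LYP-D3(BJ)/def2-SVP in the gas phase. A single-point energy on the same geometries gives a barrier of 36.1 kcal/mol in electronic energy above the minimum at the reactant end of the path at ωB97M-V/def2-TZVP//B3LYP-D3(BJ)/def2-SVP in the gas phase.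

From the top you follow the path to its product end. What do you look at there? Look at the distance between the nitrogen molecule and C8, and at which of its two carbon neighbours C4 is attached to. Close to the end, 98% into the stretch of the path in which the bonds change, the electronic energy at B3LYP-D3(BJ)/def2-SVP in the gas phase stands at 3.4 kcal/mol below the minimum at the reactant end of the path; C4-C8 is 1.57 Å long (bond order 0.89), C4-C6 is 2.14 Å long (0.09), C8-N7 is 2.96 Å long (0.00).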